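Note to self, read the groups off the drawing: `CC(C)(C)O[C:3]1=[C:2](Cl)[C:8](=[O:10])[C:6](=[O:5])[O:4]1>>CC(C)(C)O[C:3]([C:2](Cl)=[C:8]=[O:10])=[O:4].[C-:6]#[O+:5]`. A tert-butoxy group sits on C3 through its oxygen, and C3 also carries the ring oxygen O4. Chlorine sits on C2. Next door, C8 bears the carbonyl oxygen O10, and C6 bears the carbonyl oxygen O5 and closes onto O4. As drawn, from left to right, this step is a loss of carbon monoxide from a furan-2,3-dione to an alpha-oxoketene.

The reactant as drawn has one five-membered ring, running C3, C2, C8, C6, O4, with a double bond between C2 and C3 and two carbonyl carbons side by side. No hydrogen sits on any ring atom. One molecule goes in, two come out. Two ring bonds break, O4-C6 and C6-C8, and those are the only two ring bonds of C6, so C6 comes away with O5 as carbon monoxide, and C6-O5 rises to a triple bond. No new connection between atoms forms as drawn; every other change is one of bond order. The ring is gone, and the other fragment is an open chain. O4-C3 rises to a double bond, which gives C3 a new carbonyl oxygen beside the tert-butoxy group, making it an ester carbon. C2-C3 drops to a single bond. C8-C2 rises to a double bond, which leaves C2 with its chlorine and makes the run C2, C8, O10 the ketene end of the product.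

Geometries from B3LYP-D3(BJ)/def2-SVP; on them electronic energies in the gas phase, barriers from the reactant at its lowest located minimum. 21.5 kcal/mol at B3LYP-D3(BJ)/def2-SVP, 20.9 kcal/mol at ωB97M-V/def2-TZVP: this step's barrier moves by -0.6 kcal/mol between the two. The 219 steps of its class computed alike show -0.5 kcal/mol in the median for that change, eight of ten between -2.4 kcal/mol and +0.3 kcal/mol: this step lies inside that span. Between B3LYP-D3(BJ)/def2-SVP and ωB97M-V/def2-TZVP the class's median move is small, -0.5 kcal/mol: on a next step of this class computed alike it is the allowance that counts: 1.9 kcal/mol around the barrier at B3LYP-D3(BJ)/def2-SVP with the median added, as in eight of ten or more of these steps. On this step itself 21.5 kcal/mol with the median added gives 21.0 kcal/mol, 0.1 kcal/mol from the 20.9 kcal/mol at ωB97M-V/def2-TZVP: within that allowance.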